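Start with the reactant, `CC(C)C[CH2:9][S:1][S@:6](C)=[O:3]`. What sits on the reacting atoms? C9 is a methylene carbon that carries an isobutyl group, S1 and H9, while S6 carries a methyl group, S1 and a doubly bonded O3. S6 is also drawn as a stereocentre. Now look at the right-hand side, `CC(C)C[CH:9]=[S:1]` and `C[S:6][OH:3]`. As drawn, from left to right, this step is a syn elimination of a thiosulfinate over five centres, giving a thiocarbonyl compound and a sulfenic acid. Which bonds are gone? H9-C9 and S1-S6 break, and you can see that S1 and S6 end up in separate molecules. Which bond is new? H9 passes from C9 to O3, and H9-O3 forms. C9-S1 rises to a double bond, and S6-O3 drops to a single bond. What do you have at the end? The thiocarbonyl compound has the isobutyl group and one hydrogen on C9, with S1 as its terminal sulfur. The sulfenic acid has the methyl group and O3 on S6, and O3 bears the former H9.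

Only the level of the energy changes: the geometries are those of B3LYP-D3(BJ)/def2-SVP; electronic energies in the gas phase are used throughout; a reaction energy is the difference between the separate, relaxed molecules of the two sides. This step's reaction energy reads 18.7 kcal/mol at M06-2X/def2-TZVP and 20.1 kcal/mol at ωB97M-V/def2-TZVP: a shift of +1.4 kcal/mol. For this class (83 counted steps), shifts run from +0.9 kcal/mol to +2.0 kcal/mol in eight cases of ten, with a median of +1.5 kcal/mol; among those counted, this step lies inside that span. For a further step in this class, add 1.5 kcal/mol to its reaction energy at M06-2X/def2-TZVP to estimate the one at ωB97M-V/def2-TZVP, give or take 0.6 kcal/mol (how far the span above reaches from its median); that margin is on the change of level alone. Applied to this step, the rule turns 18.7 kcal/mol into 20.2 kcal/mol (plus 1.5 kcal/mol), against 20.1 kcal/mol at ωB97M-V/def2-TZVP; the difference, 0.1 kcal/mol, is inside the margin.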